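`[CH2:4]=[N+:8]=[N-:7].CCC[C:1]#[C:5]C`

Five atoms make up the ring in which the bonds change: C4, N8 and N7 from one reactant, C1 and C5 from the other. The reaction as drawn is `[CH2:4]=[N+:8]=[N-:7].CCC[C:1]#[C:5]C>>CCC[C:1]1=[C:5](C)[N:7]=[N:8][CH2:4]1`. As drawn, from left to right, this step is a 1,3-dipolar cycloaddition of a diazo compound to an alkyne.

Take the diazo compound first, `[CH2:4]=[N+:8]=[N-:7]`. It holds a chain of three atoms: C4 is a methylene carbon with two hydrogens, double-bonded to N8, which bears the positive formal charge, and N8 is double-bonded in turn to N7, which bears the negative formal charge. The other reactant, `CCC[C:1]#[C:5]C`, has a triple bond between C1 and C5. C1 carries a straight propyl chain and C5 carries a methyl group. Neither of these two carbons has a hydrogen.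

The product, `CCC[C:1]1=[C:5](C)[N:7]=[N:8][CH2:4]1`, has a closed ring. Two bonds form: C4-C1 joins the methylene carbon to the propyl-bearing carbon, and N7-C5 joins the terminal nitrogen to the methyl-bearing carbon. C4-N8 drops to a single bond. C1-C5, a triple bond in the alkyne, is a double bond in the ring as drawn. The propyl chain stays on C1 and the methyl group stays on C5. C4 keeps its two hydrogens and stands in the ring between N8 and C1, while N7 stands between N8 and C5. The formal charges on N8 and N7 are gone from the drawing.

Two conventions hold for the path. What follows is electronic energy at B3LYP-D3(BJ)/def2-SVP in the gas phase, with each barrier counted from the complex of the two partners, wherever nothing else is named. The charges are IAO charges and the bond orders are of Wiberg's kind, in the IAO basis.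

Where along the path does the transition state lie? The transition state is reached at 30% of the stretch of the path in which the bonds change. The atoms to look at there are C4 and C1, and N7 and C5, the two pairs that must bond for the ring to close. In the calculation, 30% into the stretch of the path in which the bonds change, the electronic energy at B3LYP-D3(BJ)/def2-SVP in the gas phase stands at 21.8 kcal/mol above the complex of the two partners; C4-C1 is 2.24 Å long (bond order 0.31), N7-C5 is 2.35 Å long (0.24).

How high is the barrier? The climb comes out as a 21.8 kcal/mol barrier in electronic energy above the complex of the two partners at B3LYP-D3(BJ)/def2-SVP in the gas phase, with a 23.6 kcal/mol barrier in electronic energy above the complex of the two partners at ωB97M-V/def2-TZVP//B3LYP-D3(BJ)/def2-SVP in the gas phase beside it.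

How far has the bond order of the two forming bonds changed at the transition state? At the transition state the two forming bonds stand, on average, at 26% of their change in bond order; under 40% counts as early and over 60% as late, so it is early; the per cent of the stretch measures something else, the place on the way. The path runs in one stage.

On the product side of the transition state, look again at C4-C1 and N7-C5. 75% into the stretch of the path in which the bonds change, the electronic energy at B3LYP-D3(BJ)/def2-SVP in the gas phase stands at 13.0 kcal/mol below the complex of the two partners; C4-C1 is 1.65 Å long (bond order 0.91), N7-C5 is 1.89 Å long (0.76). The path goes on beyond the point at 75% of that stretch: the energy there is still 34.1 kcal/mol above the minimum at the product end of the path. The calculation finds a reaction energy that comes to -47.1 kcal/mol in electronic energy between the minima at the two ends of the path at B3LYP-D3(BJ)/def2-SVP in the gas phase.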